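`Clc1ccccc1[C:1]#[N+:5][O-:7].FC(F)(F)[C:6]#[CH:2]>>FC(F)(F)[c:6]1[c:1](-c2ccccc2Cl)[n:5][o:7][cH:2]1`

`Clc1ccccc1[C:1]#[N+:5][O-:7].C[C:6]#[CH:2]>>C[c:6]1[c:1](-c2ccccc2Cl)[n:5][o:7][cH:2]1`

Read from left to right, both reactions drawn here are of one class: each is a 1,3-dipolar cycloaddition of a nitrile oxide to an alkyne.

The same nitrile oxide reacts in the trifluoromethyl member and in the methyl member. Its three-atom chain runs from C1 through N5 to O7. As drawn, C1 is triply bonded to N5, N5 carries a formal positive charge and O7 a formal negative charge. C1 also bears a phenyl ring with a chlorine atom on the ring carbon next to the point of attachment. The second molecule in each reaction is a terminal alkyne whose triple bond joins C6 to C2, and C2 carries a hydrogen atom. Two bonds form in the same step, C1-C6 and O7-C2, and no bond breaks. The two ends of the chain thus add across the alkyne. As drawn, C1-N5 drops to a double bond, and C6-C2 drops to a double bond. The one group that is changed is the substituent on C6: a trifluoromethyl group in the trifluoromethyl member and a methyl group in the methyl member. This group sits directly on a reacting atom: C6 is one end of the new bond C1-C6. Both products are isoxazoles, with a five-membered ring that runs from O7 through N5, C1, C6 and C2 back to O7. Each ring bears the chlorophenyl ring on C1, the varied group on C6 and hydrogen on C2.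

Either member's barrier starts from the separated molecules; no structure is optimised anew for the other kind of energy: geometries and harmonic frequencies are those of B3LYP-D3(BJ)/def2-SVP; the barriers are given at B3LYP-D3(BJ)/def2-SVP, in the gas phase, all of them; which barrier is the lower is said only for gaps over 1.0 kcal/mol; for the free energies every molecule counts as an ideal gas at 1 atm and 298.15 K; from two separated molecules a barrier in free energy also counts the free motion that is lost when the two move as one at the saddle point, which the electronic energy leaves out. The trifluoromethyl member comes to a barrier of 6.7 kcal/mol in electronic energy, the methyl member to one of 12.1 kcal/mol; the trifluoromethyl member's is the lower by 5.4 kcal/mol. In free energy one finds a barrier of 19.4 kcal/mol for the trifluoromethyl member and of 24.6 kcal/mol for the methyl member; between the two lies a gap of 5.2 kcal/mol, the trifluoromethyl member being the lower. With the change of the kind of energy the trifluoromethyl member's barrier moves by +12.7 kcal/mol and the methyl member's by +12.5 kcal/mol: the gap (the methyl member's barrier less the trifluoromethyl member's) goes from +5.4 kcal/mol to +5.2 kcal/mol and so moves by 0.2 kcal/mol. For the 244 pairs counted in this class, which 171 reactions make up, barriers move by 12.2 kcal/mol in the median, gaps by 0.6 kcal/mol, each taken without its sign; in eight of ten pairs the gap moves by 1.3 kcal/mol at most; the order that is called in electronic energy, in 130 pairs, stands in free energy in 106, is turned round in 1 and is too close to call in 23; this pair is among those counted. For a further pair of this class, the estimate of the gap in free energy is the gap in electronic energy, to within 1.3 kcal/mol in eight cases of ten; a barrier by itself moves by 12.2 kcal/mol in the median, at least twice as far as a gap (0.6 kcal/mol); these numbers leave aside how near the harmonic treatment comes to the truth. Worked on this pair: a move of 0.2 kcal/mol, within the allowance of 1.3 kcal/mol; and the order stands: the lower barrier is the trifluoromethyl member's in electronic energy and in free energy.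

How often such an estimate holds was counted on some computed cases of the class; for further cases it may hold less often.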